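Let us start with what stands on the board. The reactant `CN1[C@H:2]([C:6]#[N:5])[C@@H:9]1[CH3:8]` is a three-membered ring made of the methyl-bearing nitrogen, C2 and C9. C2 carries the cyano group, C6 triply bonded to N5. C9 carries a methyl group, C8, and H8 is one of its hydrogens. The product `CN([CH:2]=[C:6]=[NH:5])[CH:9]=[CH2:8]` is an open chain in which the nitrogen still holds C2 and C9.

Which bonds must change? The ring bond C9-C2 breaks. C8-H8 breaks, and N5-H8 forms. On paper C8-C9 rises to a double bond, C2-C6 rises to a double bond, and the triple bond C6-N5 drops to a double bond. Count the reacting atoms round, C8, C9, C2, C6, N5 and H8, and we have a ring of six atoms at the transition state.

What would one expect from the drawing alone? The forecaster reasoned that the cyano group on C2 and the lone pair of the ring nitrogen would support the two separating carbons. It therefore expected C9-C2 to lengthen before H8 reaches N5. The forecaster thought that N5 would be a poor taker of hydrogen, and that the hydrogen transfer would be the costly part. The path should then run in two stages, a ring opening and then a hydrogen migration. The forecaster judged that the opening would pay off on the way up while the costly transfer would still lie ahead, and it expected a central transition state for that reason. For the barrier, the forecaster weighed the gain from opening the ring against the poor acceptor and against a product group that it thought would be less stable than the nitrile.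

Now we walk the path. Two conventions before we do: energies are given in electronic energy at B3LYP-D3(BJ)/def2-SVP in the gas phase, unless something else is named, and a barrier is counted from the minimum at the reactant end of the path; and the bond orders are of Wiberg's kind, in the IAO basis.

We look at the reactant end of the stretch and ask where H8 stands relative to N5, and what the ring bond looks like there. 1% into the stretch of the path in which the bonds change, the electronic energy at B3LYP-D3(BJ)/def2-SVP in the gas phase stands at 15.5 kcal/mol above the minimum at the reactant end of the path; N5-H8 is 2.01 Å long (bond order 0.03), C8-H8 is 1.10 Å long (0.92), C9-C2 is 1.61 Å long (0.86).

From here the quantity to watch is the energy at the top. The calculation gives a 52.4 kcal/mol barrier in electronic energy above the minimum at the reactant end of the path at B3LYP-D3(BJ)/def2-SVP in the gas phase. With the other functional on the same geometries it gives a 59.3 kcal/mol barrier in electronic energy above the minimum at the reactant end of the path at ωB97M-V/def2-TZVP//B3LYP-D3(BJ)/def2-SVP in the gas phase. On the height, the blind forecast of 40.0 kcal/mol for the barrier in electronic energy above the minimum at the reactant end of the path at B3LYP-D3(BJ)/def2-SVP in the gas phase came out 12.4 kcal/mol too low.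

Where along the stretch is that top? The calculation says that the transition state comes at 61% of the stretch of the path in which the bonds change. On the position, the blind forecast that the transition state would be central does not hold: judged by how far the bond changes have come, the transition state is late.

Beyond the top we look again at the same three bonds, asking to which atom H8 now belongs and how far apart C9 and C2 stand. 76% into the stretch of the path in which the bonds change, the electronic energy at B3LYP-D3(BJ)/def2-SVP in the gas phase stands at 47.9 kcal/mol above the minimum at the reactant end of the path; N5-H8 is 1.07 Å long (bond order 0.76), C8-H8 is 1.85 Å long (0.12), C9-C2 is 2.07 Å long (0.16).

Do we see a pause between ring opening and hydrogen transfer anywhere on the way? On the shape of the path, the blind forecast that the path would run in two stages does not hold: the path runs in one stage.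

That leaves the sequence of the bond changes. For the ring bond, C9-C2 is half changed at 54% of the stretch of the path in which the bonds change, and for the new bond to nitrogen, N5-H8 is half changed at 58% of that stretch. On the sequence, the blind forecast that C9-C2 would change before N5-H8 along the path stays open: the calculation does not settle it.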